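Question: for the loss of dihydrogen from `C=[CH:7]O[CH:6]=[C:1](N)[NH2:4]`, which gives `[H]/N=C(\N)C1OC1=C` and `[H][H]`, follow the changing bonds along the reaction path and state where the transition state lies and how high it is.

Two bonds have to be made, H4-H7 and C6-C7, and two have to be broken, C7-H7 and N4-H4. The labelled reaction is `C=[CH:7]O[CH:6]=[C:1](N)[NH2:4]>>[H]/[N:4]=[C:1](\N)[CH:6]1O[C:7]1=C.[H][H]`. In the reactant, C7 is the vinyl carbon attached to the ether oxygen, and it carries H7. C6 is the carbon on the other side of that oxygen, and it is joined by a double bond to C1. C1 bears two amino groups, and one of them holds N4 and H4. C6 and C7 are both attached to the same oxygen, so a new C6-C7 bond closes a ring of three atoms in the product. In the drawn structures C1-C6 drops to a single bond and C1-N4 rises to a double bond. The reacting atoms H7, C7, C6, C1, N4 and H4 form a ring of six atoms at the transition state.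

Three things are open. Do the four bonds change at once or in sequence? Where on the path does the transition state lie? How high is the barrier?

Two conventions come before the numbers. For all that is said on bonding, bond orders are Wiberg bond orders in the IAO basis and charges are IAO charges. For the energies, energies are given in electronic energy at B3LYP-D3(BJ)/def2-SVP in the gas phase, unless something else is named, and a barrier is counted from the minimum at the reactant end of the path.

The place to start is the reactant end of the path, where the two distances to look at are those between C6 and C7 and between the two hydrogen atoms. In the calculation, at 2% of the stretch of the path in which the bonds change the electronic energy at B3LYP-D3(BJ)/def2-SVP in the gas phase is 31.0 kcal/mol above the minimum at the reactant end of the path, with H4-H7 at 1.81 Å (bond order 0.01), C6-C7 at 1.89 Å (0.19), C7-H7 at 1.09 Å (0.92), N4-H4 at 1.01 Å (0.90).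

The next thing to settle is the sequence of the ring closure and the release of the two hydrogen atoms. On the carbon side, along the path C7-H7 lags behind C6-C7. On the nitrogen side, along the path N4-H4 lags behind C6-C7. For the two bonds to hydrogen that break, along the path C7-H7 and N4-H4 change together.

Where is the top of the path? According to the computed path, the transition state comes at 65% of the stretch of the path in which the bonds change. The climb to it comes out as an 83.2 kcal/mol barrier in electronic energy above the minimum at the reactant end of the path at B3LYP-D3(BJ)/def2-SVP in the gas phase. A single-point energy on the same geometries yields a 90.6 kcal/mol barrier in electronic energy above the minimum at the reactant end of the path at ωB97M-V/def2-TZVP//B3LYP-D3(BJ)/def2-SVP in the gas phase.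

What remains is the product end, where the question is how the dihydrogen molecule and the three-membered ring stand. There, at 97% of the stretch of the path in which the bonds change the electronic energy at B3LYP-D3(BJ)/def2-SVP in the gas phase is 61.6 kcal/mol above the minimum at the reactant end of the path, with H4-H7 at 0.79 Å (bond order 0.87), C6-C7 at 1.47 Å (0.96), C7-H7 at 2.04 Å (0.04), N4-H4 at 1.78 Å (0.09).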